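The forecaster's first look fell on the step as drawn, `COC(=O)[N:5]=[N+:8]=[N-:9].CC(C)[C:4]#[C:7]C>>COC(=O)[n:5]1[n:8][n:9][c:7](C)[c:4]1C(C)C`. The forecaster reasoned that the ester group on N5 would pull electron density out of the azide and lower its empty orbital.

The step drawn here, read from left to right, is a 1,3-dipolar cycloaddition of an azide to an alkyne. Partner A is `COC(=O)[N:5]=[N+:8]=[N-:9]`, which bears N5, N8 and N9, and partner B is `C[C:7]#[C:4]C(C)C`, which bears C4 and C7. The drawing shows the ester group on N5, the isopropyl group on C4 and a methyl group on C7. Two bonds form, N5-C4 and N9-C7. The product holds a five-membered ring of three nitrogens and two carbons.

How high should the climb be? The forecaster reasoned that the two alkyl groups would raise the filled orbital of the alkyne. It expected donation from the alkyne into the azide to be the main interaction, and it thought this polarity would bring the barrier down from that of a plain alkyl azide with a plain alkyne. The forecaster also expected the alkyne to bend a good deal because of its branched group and its internal triple bond; that cost should push the barrier back up. The forecaster judged that this balance would fix the height.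

Which forming bond should be the shorter at the transition state? The forecaster reasoned that N9 would be the most open end of the dipole and, mistakenly, the readiest to pyramidalize (this terminal nitrogen has too few neighbours to become pyramidal). It thought the lone methyl group on C7 would leave that carbon open too, so N9-C7 should be the more advanced bond. It expected N5-C4 to stay longer because the ester group on N5 and the isopropyl group on C4 would keep those two atoms apart.

What sort of transition state should result? The forecaster judged that both distances would lie midway between van der Waals contact and a formed bond. It pictured the two molecules as still largely linear, so it concluded that the transition state would be central.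

Now to the calculation, and to the kind of path that joins the two sides. The path runs in one stage. The saddle point has a single imaginary frequency of 327i cm-1. Of the stretching of the two forming bonds in the imaginary mode, N9-C7 makes up 78%, and of the stretching of the two forming bonds in the imaginary mode, N5-C4 makes up 22%.

How long are the forming bonds at that point? The optimised structure has N9-C7 measuring 2.13 Å at the transition state. The forecast of 2.15 Å for N9-C7 turned out 0.02 Å too long, which counts as a hit. The bond at the nitrogen that bears the ester group appears with N5-C4 measuring 2.29 Å. The forecast of 2.35 Å for N5-C4 turned out 0.06 Å too long, which counts as a hit. For scale, the ring of the product carries N5-C4 measuring 1.39 Å at the product end of the path and N9-C7 measuring 1.38 Å.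

How far have the bonds come? Bond orders are Wiberg bond orders in the IAO basis and charges are IAO charges, at B3LYP-D3(BJ)/def2-SVP. The saddle point shows N9-C7 with a bond order of 0.31 at the transition state and N5-C4 with a bond order of 0.22. In the azide and the alkyne, the same structure has N8-N9 with a bond order of 2.16 and C4-C7 with a bond order of 2.46. N9-C7 has covered 24% of the way to its product bond order, and N5-C4 has covered 19% of the way to its product bond order. The two new bonds come with a synchronicity of 0.87 at the transition state. On average the two forming bonds stand at 22% of their change in bond order at the transition state. The blind forecast that the transition state would be central does not hold: the transition state is early.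

How do the frontier orbitals of the two partners line up? Partner A has the HOMO of partner A at -8.2 eV at B3LYP-D3(BJ)/def2-SVP and the LUMO of partner A at -1.5 eV at B3LYP-D3(BJ)/def2-SVP. Partner B has the HOMO of partner B at -6.8 eV at B3LYP-D3(BJ)/def2-SVP and the LUMO of partner B at 1.2 eV at B3LYP-D3(BJ)/def2-SVP. Set across from each other, the gap from the HOMO of partner B to the LUMO of partner A at B3LYP-D3(BJ)/def2-SVP, 5.2 eV, is smaller than the gap from the HOMO of partner A to the LUMO of partner B at B3LYP-D3(BJ)/def2-SVP, 9.4 eV.

How much charge passes between the two molecules? Partner B has given up 0.13 e of charge at the transition state, and partner A has taken up 0.13 e of charge at the transition state.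

That leaves the energies. What follows is electronic energy at ωB97M-V/def2-TZVP on geometries from B3LYP-D3(BJ)/def2-SVP in the gas phase, with each barrier counted from the separated molecules, wherever nothing else is named. Between the two ends of the step, the calculation has a -64.5 kcal/mol reaction energy in electronic energy between the separate, relaxed molecules of the two sides at ωB97M-V/def2-TZVP//B3LYP-D3(BJ)/def2-SVP in the gas phase.

How high is the climb to the saddle point? The computed path has a 20.2 kcal/mol barrier in electronic energy above the separated molecules at ωB97M-V/def2-TZVP//B3LYP-D3(BJ)/def2-SVP in the gas phase. The blind forecast of 23.0 kcal/mol for the barrier in electronic energy above the separated molecules at ωB97M-V/def2-TZVP//B3LYP-D3(BJ)/def2-SVP in the gas phase turned out 2.8 kcal/mol too high.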